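`CCC[C:4]#[N+:3][CH-:9][C:7]1=[C:10]([CH3:5])CCC1>>CCC/[CH:4]=[N:3]/[CH:9]=[C:7]1/CCC[C:10]1=[CH2:5]`

`N#CC[C:4]#[N+:3][CH-:9][C:7]1=[C:10]([CH3:5])CCC1>>N#CC/[CH:4]=[N:3]/[CH:9]=[C:7]1/CCC[C:10]1=[CH2:5]`

The two reactions drawn here belong to one class: read from left to right, each is a [1,6] shift of hydrogen from a methyl group, cis to the dipole on the far carbon of the vinyl group, to the nitrile carbon of a C-vinyl nitrile ylide, giving a 2-azatriene.

The single change between the two structures is the group on C4: a propyl group in the propyl member, a cyanomethyl group in the cyanomethyl member. This group sits directly on an atom that gains a bond, and in the cyanomethyl member its cyano group stands one methylene carbon away from C4. All other atoms are common to both reactants. C4 is the nitrile carbon, triply bonded to N3, which bears a formal positive charge. N3 is bonded to C9, a carbon with one hydrogen and a formal negative charge. C9 is attached to the ring carbon C7, and C7 is doubly bonded to the ring carbon C10. The ring in each reactant has five carbon atoms. C10 carries the methyl carbon C5, and H5 is one of the three hydrogens on C5. In both reactions the H5-C4 bond forms and the H5-C5 bond breaks. C5-C10 rises to a double bond, C7-C9 rises to a double bond, and C10-C7 drops to a single bond. In each product C4 bears the former H5 and its group and is doubly bonded to N3, and C5 is a terminal methylene carbon.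

Every barrier below is an electronic energy at B3LYP-D3(BJ)/def2-SVP; both media use one set of geometries, optimised in the gas phase; a barrier means, for both members, the height above the reactant at its lowest located minimum; at 1.0 kcal/mol or less a gap counts as too close to call.

In the gas phase the barrier is 14.1 kcal/mol for the propyl member and 17.0 kcal/mol for the cyanomethyl member, a gap of 2.9 kcal/mol with the propyl member as the lower.

For the propyl member the barrier in a conductor-like polarizable continuum model of toluene is 14.7 kcal/mol, for the cyanomethyl member it is 17.6 kcal/mol, a gap of 2.9 kcal/mol with the propyl member as the lower.

The propyl member's barrier moves by +0.6 kcal/mol from the gas phase to the conductor-like model of toluene, the cyanomethyl member's by +0.6 kcal/mol: taken as the cyanomethyl member's barrier less the propyl member's, the gap is +2.9 kcal/mol before the change and after, the same to the tenth.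

Across 162 counted pairs of 148 reactions in this class, by size, the median move is 0.6 kcal/mol for a barrier and 0.1 kcal/mol for a gap, and eight gaps of ten move by 0.3 kcal/mol or less; the order that is called in the gas phase, in 55 pairs, stands in the conductor-like model of toluene in 50, is turned round in none and is too close to call in 5; the class's count takes in this pair too.

When a further pair of the class is taken up, the gap in the gas phase stands for the gap in the conductor-like model of toluene, give or take 0.3 kcal/mol in eight cases of ten; the barriers themselves move at least twice as far: 0.6 kcal/mol in the median against 0.1 kcal/mol; what is counted is what the change of medium does to a pair's gap, not the error of the continuum model.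

For this pair the gap's move is 0.0 kcal/mol: within the 0.3 kcal/mol that covers eight cases of ten; and the order stands: the lower barrier is the propyl member's in the gas phase and in the conductor-like model of toluene.

How often such an estimate holds was counted on some computed cases of the class; for further cases it may hold less often.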